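On seeing the structures, the forecaster reasoned that a dipole stood ready to add across a carbon-carbon triple bond. The step as drawn is `O=C1CC[N+:1](=[CH2:9])[N-:5]1.COC(=O)C[C:8]#[C:3]C>>COC(=O)C[C:8]1=[C:3](C)[CH2:9][N:1]2CCC(=O)[N:5]21`.

The step drawn here, read from left to right, is a 1,3-dipolar cycloaddition of an azomethine imine to an alkyne.

Which atoms take part? Partner A is `[CH2:9]=[N+:1]1CCC(=O)[N-:5]1`, which bears N1, N5 and C9, and partner B is `C[C:3]#[C:8]CC(=O)OC`, which bears C3 and C8. Partner A is a five-membered ring with a carbonyl group beside N5. N1 carries the positive formal charge and the double bond to the methylene carbon C9, and N5 carries the negative formal charge. In partner B, C3 bears a methyl group and C8 bears a methylene group that carries the ester group. Two bonds form, C9-C3 and N5-C8. C9-N1 drops to a single bond, and C3-C8 is drawn double in the product.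

How high should the barrier be? The forecaster reasoned that the ester group stood too far from the triple bond to activate it. It judged the alkyne to be essentially unactivated. It expected a barrier above what an electron-poor alkyne would give. The forecaster reasoned that the reactive dipole should still keep the step accessible.

How far apart should the reacting atoms stand at the saddle point? The forecaster reasoned that C9-C3 should be the shorter contact because the frontier density of the dipole should concentrate at the methylene end. It expected N5-C8 to be the longer contact because delocalisation into the ring carbonyl should weaken N5 as a nucleophile.

Where on the path should the saddle point sit? The forecaster reasoned that turning a dipole and a triple bond into a ring with two new single bonds should be strongly downhill. It concluded that the saddle point should be early, with both forming bonds still long.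

How high is the climb, then? The level is ωB97M-V/def2-TZVP//B3LYP-D3(BJ)/def2-SVP in the gas phase, the energies are given in enthalpy and a barrier is counted from the separated molecules, unless something else is named. The calculation gives a barrier that comes to 6.6 kcal/mol in enthalpy above the separated molecules at ωB97M-V/def2-TZVP//B3LYP-D3(BJ)/def2-SVP in the gas phase. The blind forecast of 21.0 kcal/mol for the barrier in enthalpy above the separated molecules at ωB97M-V/def2-TZVP//B3LYP-D3(BJ)/def2-SVP in the gas phase was 14.4 kcal/mol too high.

What lies between the two ends of the step? The computed answer is a -58.1 kcal/mol reaction energy in enthalpy between the separate, relaxed molecules of the two sides at ωB97M-V/def2-TZVP//B3LYP-D3(BJ)/def2-SVP in the gas phase.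

What does reaching the saddle point cost each partner? The electronic distortion energy of partner A at B3LYP-D3(BJ)/def2-SVP in the gas phase, 13.6 kcal/mol, and that of partner B, 13.2 kcal/mol, are about the same. Against that stands an electronic interaction energy of -26.8 kcal/mol between the two distorted partners at the transition state at B3LYP-D3(BJ)/def2-SVP in the gas phase.

Which pairing of frontier orbitals has the narrower gap? The gap from the HOMO of partner B to the LUMO of partner A at B3LYP-D3(BJ)/def2-SVP, 5.3 eV, is smaller than the gap from the HOMO of partner A to the LUMO of partner B at B3LYP-D3(BJ)/def2-SVP, 6.4 eV.

What do the two contacts look like at the saddle point? The optimised structure has a C9-C3 distance of 2.11 Å at the transition state. The forecast of 2.20 Å for C9-C3 was 0.09 Å too long, which counts as a hit. Across the other pair of atoms comes an N5-C8 distance of 2.36 Å. The forecast of 2.45 Å for N5-C8 was 0.09 Å too long, which counts as a hit. For scale, the finished ring has a C9-C3 distance of 1.52 Å at the product end of the path and an N5-C8 distance of 1.40 Å.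

How far have the bonds come on the way there? The charges are IAO charges and the bond orders are of Wiberg's kind, in the IAO basis, at B3LYP-D3(BJ)/def2-SVP. The new contacts carry a C9-C3 bond order of 0.38 at the transition state and an N5-C8 bond order of 0.23. In the old bonds the same structure has a C3-C8 bond order of 2.42 and a C9-N1 bond order of 1.38. C9-C3 stands at 37% of its change in bond order, and N5-C8 stands at 22% of its change in bond order. On average the two forming bonds stand at 30% of their change in bond order. Along the path the bonds change in one stage. The blind forecast that the transition state would be early holds: the saddle point is early.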